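`O=C[C:7]1([C:8](=O)[N:3]=[N+:6]=[N-:1])CC1>>[N:1]#[N:6].O=C[C:7]1([N:3]=[C:8]=O)CC1`

`O=[C:8]([N:3]=[N+:6]=[N-:1])[C:7]1(c2cc(F)cc(F)c2)CC1>>[N:1]#[N:6].O=[C:8]=[N:3][C:7]1(c2cc(F)cc(F)c2)CC1`

Each of the two reactions drawn here, read from left to right, is a Curtius rearrangement.

Both reactions start from an acyl azide built on a cyclopropane ring, and the reacting atoms carry the same labels in each. C7 is a carbon of the three-membered ring, and its two ring neighbours are unlabelled methylene carbons. Bonded to C7 is the carbonyl carbon C8, which holds an oxygen and the azide chain, with N3 attached to C8, N6 in the middle and N1 as the terminal atom. In the formyl member and the 3,5-difluorophenyl member alike, C7-N3 forms, C7-C8 breaks and N3-N6 breaks. C8-N3 rises to a double bond, and N6-N1 rises to a triple bond. The one group that is changed is the second substituent on C7: the formyl member carries a formyl group there, and the 3,5-difluorophenyl member carries a 3,5-difluorophenyl group. This group is bonded directly to C7, the atom that gains the bond to N3 and loses the bond to C8, and its own bonds are drawn alike on both sides of each reaction. The products of each reaction are molecular nitrogen, made up of N1 and N6, and an isocyanate in which N3 is bonded to C7 and C8 keeps its oxygen; the cyclopropane ring and the group on C7 remain in this product.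

No lower barrier is named where the two lie within 1.0 kcal/mol; the two barriers have the same kind of zero: the reactant at its lowest located minimum; the barriers are given in electronic energy, all of them at B3LYP-D3(BJ)/def2-SVP; each structure is the one optimised in the gas phase, with the solvent model added by a single-point calculation.

The barriers in the gas phase are 40.3 kcal/mol for the formyl member and 38.5 kcal/mol for the 3,5-difluorophenyl member, a gap of 1.8 kcal/mol with the 3,5-difluorophenyl member as the lower.

In a conductor-like polarizable continuum model of acetonitrile, the formyl member has a barrier of 38.9 kcal/mol and the 3,5-difluorophenyl member one of 37.6 kcal/mol; between the two lies a gap of 1.3 kcal/mol, the 3,5-difluorophenyl member being the lower.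

Between the gas phase and the conductor-like model of acetonitrile the two barriers move by -1.4 kcal/mol (the formyl member) and -0.9 kcal/mol (the 3,5-difluorophenyl member); the gap, the 3,5-difluorophenyl member's barrier less the formyl member's, goes from -1.8 kcal/mol to -1.3 kcal/mol: a move of 0.5 kcal/mol.

Over 238 counted pairs, made of 183 reactions of this class, barriers move by 1.4 kcal/mol in the median, gaps by 0.3 kcal/mol, each taken without its sign; in eight of ten pairs the gap moves by 0.7 kcal/mol at most; 100 of the pairs have a gap that is called in the gas phase: in the conductor-like model of acetonitrile the order is kept in 85 of these, turned round in none and too close to call in 15; this pair is among those counted.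

When a further pair of the class is taken up, the gap in the conductor-like model of acetonitrile is estimated as the gap in the gas phase, plus or minus 0.7 kcal/mol in eight cases of ten; the barriers themselves move at least twice as far: 1.4 kcal/mol in the median against 0.3 kcal/mol; none of these numbers says how accurate the continuum model is.

This pair's own move of the gap, 0.5 kcal/mol, lies within the 0.7 kcal/mol that covers eight cases of ten; the 3,5-difluorophenyl member has the lower barrier in the gas phase and in the conductor-like model of acetonitrile alike: the order holds.

How often such an estimate holds was counted on some computed cases of the class; for further cases it may hold less often.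

On the same geometries the more reliable ωB97M-V/def2-TZVP gives gas-phase barriers of 31.7 kcal/mol for the formyl member and 30.7 kcal/mol for the 3,5-difluorophenyl member.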